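Seeing `C/[C:4](=[CH:7]/[C:8](c1cccc(F)c1)=[O:9])[O:2][CH:3]=O>>C[C:4](/[CH:7]=[C:8](/c1cccc(F)c1)[O:9][CH:3]=O)=[O:2]`, the forecaster thought of a formyl group passing from one oxygen of the skeleton to the other. As drawn, from left to right, this step is a 1,5-shift of an acyl group between the two oxygens of an enol ester of a 1,3-dicarbonyl compound. The formyl carbon C3 is bonded to O2 on the left and to O9 on the right. The methyl group stands on C4 and the meta-fluorophenyl group on C8. O9-C3 forms and O2-C3 breaks. C4-O2 rises to a double bond and C8-C7 rises to a double bond, while O9-C8 drops to a single bond and C7-C4 drops to a single bond.

The forecaster pictured O9 attacking C3 as a nucleophile. It reasoned that C3 would pass through a tetrahedral-like arrangement with two partial carbon-oxygen bonds. Electrons were expected to flow around the skeleton in the same motion. The meta-fluorophenyl group was thought to weaken O9 slightly as a nucleophile. That group was also expected to stabilize the enolate-like character developing at C8 and O9. The methyl group on C4 should slightly stabilize the ketone forming at O2. The forecaster judged these effects small and roughly balanced. A central transition state was therefore expected, with C3 about equidistant from the two oxygens. The forming bond O9-C3 should be a little shorter than the breaking bond O2-C3, because the aryl-conjugated side was expected to be the better acceptor of the developing charge. The forecaster expected the formyl carbon to be small and electrophilic, and it reasoned that the attack would be well preorganized. The barrier should therefore stay below the cost of free dissociation. Yet a price should remain, because a carbon-oxygen bond would have to break and the enol conjugation would be disrupted in passing.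

Now to the calculation. The optimised transition state has a single imaginary frequency of 340i cm-1, and the path runs in one stage. On the side of the forming bond, the path ends at an O9-C3 distance of 1.37 Å at the product end of the path and passes through an O9-C3 distance of 1.67 Å at the transition state. The forecast of 1.90 Å for O9-C3 was 0.23 Å too long. On the opposite oxygen, the path starts at an O2-C3 distance of 1.37 Å at the reactant end of the path and reaches an O2-C3 distance of 1.68 Å at the transition state. The forecast of 1.95 Å for O2-C3 was 0.27 Å too long.

The next question is how far the bonds have changed. By bond order is meant the Wiberg bond order in the IAO basis, by charge the IAO charge, at B3LYP-D3(BJ)/def2-SVP. The two bonds to C3 stand at an O9-C3 bond order of 0.54 at the transition state and an O2-C3 bond order of 0.53. For the carbon-oxygen bonds of the skeleton, the calculation has a C4-O2 bond order of 1.38 and an O9-C8 bond order of 1.35. The carbon-carbon pair shows a C8-C7 bond order of 1.35 and a C7-C4 bond order of 1.36. O9-C3 has covered 53% of the way to its product bond order, and O2-C3 has covered 49% of the way to its product bond order. The two forming and breaking bonds have made 51% of their change in bond order on average. As for the position of the saddle point along the path, the blind forecast that the transition state would be central holds: this is a central transition state. At the transition state, O9-C3 and O2-C3 are about equally far along.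

The energies come next. Barriers are counted from the minimum at the reactant end of the path; unless something else is named they are given in free energy (low modes after Grimme, 1 M), in the gas phase, at ωB97M-V/def2-TZVP//B3LYP-D3(BJ)/def2-SVP. The step has a reaction energy in free energy (low modes after Grimme, 1 M) between the minima at the two ends of the path at ωB97M-V/def2-TZVP//B3LYP-D3(BJ)/def2-SVP in the gas phase that comes to 0.0 kcal/mol. The climb to the saddle point comes out as a barrier of 12.0 kcal/mol in free energy (low modes after Grimme, 1 M) above the minimum at the reactant end of the path at ωB97M-V/def2-TZVP//B3LYP-D3(BJ)/def2-SVP in the gas phase. The blind forecast of 27.0 kcal/mol for the barrier in free energy (low modes after Grimme, 1 M) above the minimum at the reactant end of the path at ωB97M-V/def2-TZVP//B3LYP-D3(BJ)/def2-SVP in the gas phase was 15.0 kcal/mol too high.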